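I start with the drawing: `FC(F)(F)[C:2]#[N+:7][S-:3].C[CH:5]=[O:6]>>C[C@@H:5]1[C:2](C(F)(F)F)=[N:7][S:3][O:6]1`. I read the reacting atoms one by one. C2 carries the trifluoromethyl group and is triple-bonded to N7. N7 bears a formal plus charge and is bonded to S3. S3 bears a formal minus charge and stands at the end of the chain. On the other molecule, C5 carries a methyl group and a hydrogen, and it is double-bonded to O6.

Now I compare the two sides. C2-C5 forms. S3-O6 forms. C5-O6 drops to a single bond. C2-N7 is drawn triple on the left and double on the right. The product is a five-membered ring.

As drawn, from left to right, this step is a 1,3-dipolar cycloaddition of a nitrile sulfide to a carbonyl group. This way round is computed here as a rival to the other one; whether partners of these two kinds take it in an experiment is not said here.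

I have four questions. How high is the climb to the saddle point? From which zero do I count it? What do other levels make of the same geometries? Where does the step land?

I need energies now, and I fix my terms: barriers are counted from the separated molecules; unless something else is named they are given in electronic energy, in the gas phase, at ωB97M-V/def2-TZVP//B3LYP-D3(BJ)/def2-SVP. The climb comes out as a barrier of 13.4 kcal/mol in electronic energy above the separated molecules at ωB97M-V/def2-TZVP//B3LYP-D3(BJ)/def2-SVP in the gas phase. I commit to that number and move the zero.

The two partners also form a complex at the reactant end of the path, and that minimum is a starting point of its own. The same saddle point carries a barrier of 19.1 kcal/mol in electronic energy above the complex of the two partners at ωB97M-V/def2-TZVP//B3LYP-D3(BJ)/def2-SVP in the gas phase. How far apart do the two zeros lie at the level of the geometry itself? Counted from the complex of the two partners the barrier in electronic energy at B3LYP-D3(BJ)/def2-SVP in the gas phase is 7.2 kcal/mol higher than counted from the separated molecules. Keep basis-set superposition in mind: with a double-zeta basis, partners that sit close use each other's basis functions, so the complex and the saddle point both come out a few kcal/mol too low relative to the separated molecules.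

That settles the question of the zero for me. Next I hold the geometries still and swap the method. Side by side, the barrier in electronic energy above the separated molecules in the gas phase, always with the saddle point and the minima on both sides as optimised at B3LYP-D3(BJ)/def2-SVP, comes to 9.8 kcal/mol at B3LYP-D3(BJ)/def2-SVP, 9.7 kcal/mol at B3LYP-D3(BJ)/6-31G(d), 8.8 kcal/mol at PBE0-D3(BJ)/def2-SVP, 14.5 kcal/mol at ωB97X-D/6-311+G(d,p) and 13.4 kcal/mol at ωB97M-V/def2-TZVP.

I take the shifts one at a time, each against the level of the geometry. In electronic energy in the gas phase, the change from B3LYP-D3(BJ)/def2-SVP to B3LYP-D3(BJ)/6-31G(d)//B3LYP-D3(BJ)/def2-SVP moves the barrier, counted from the separated molecules, by 0.1 kcal/mol, which counts as about the same. I go on to the second shift. In electronic energy in the gas phase, the change from B3LYP-D3(BJ)/def2-SVP to ωB97X-D/6-311+G(d,p)//B3LYP-D3(BJ)/def2-SVP raises the barrier, counted from the separated molecules, by 4.7 kcal/mol.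

My last question is where the step lands. The step delivers a -30.6 kcal/mol reaction energy in electronic energy between the minima at the two ends of the path at ωB97M-V/def2-TZVP//B3LYP-D3(BJ)/def2-SVP in the gas phase. I also note a -16.9 kcal/mol reaction energy in electronic energy between the minima at the two ends of the path at B3LYP-D3(BJ)/def2-SVP in the gas phase.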